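`[N-:7]=[N+:5]=[O:1].COC(=O)[C:2](CO)=[CH2:8]`

Notes to self. The ring of atoms where the bonds change has five members at the saddle point: O1, N5, N7, C2 and C8. The reaction they belong to, as drawn: `[N-:7]=[N+:5]=[O:1].COC(=O)[C:2](CO)=[CH2:8]>>COC(=O)[C@@:2]1(CO)[N:7]=[N:5][O:1][CH2:8]1`. The step drawn here, read from left to right, is a 1,3-dipolar cycloaddition of nitrous oxide to an alkene.

Go through the partners one at a time. One partner is nitrous oxide, `[N-:7]=[N+:5]=[O:1]`, a chain of three atoms. N7 at one end carries the formal negative charge, N5 in the middle carries the formal positive charge, and O1 at the other end has no formal charge. N7-N5 and O1-N5 are both drawn as double bonds.

The other partner is the alkene `COC(=O)[C:2](CO)=[CH2:8]`. Its double bond runs between C2 and C8. C8 is a bare methylene end, with two hydrogens and no other group. C2 is the substituted end: it carries a methyl ester group, attached through the carbonyl carbon, and a hydroxymethyl group.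

Now pair up the ends. O1 meets C8 and N7 meets C2, so the oxygen end of nitrous oxide goes to the methylene end of the alkene, and the terminal nitrogen goes to the carbon that holds the two groups. Two bonds form, O1-C8 and N7-C2. C8-C2 drops to a single bond, and O1-N5 drops to a single bond. N7-N5 is drawn as a double bond on each side of the arrow.

The product is `COC(=O)[C@@:2]1(CO)[N:7]=[N:5][O:1][CH2:8]1`, a neutral molecule with a five-membered ring, drawn in the order C2, N7, N5, O1, C8. The formal charges of nitrous oxide are gone. In that ring C8 is a methylene between O1 and C2, O1 is joined to N5 by a single bond, N5 and N7 share the double bond, and N7 is bonded to C2. C2 ends up with four different neighbours: N7, C8, the ester carbonyl carbon and the hydroxymethyl carbon, and the drawn product fixes its configuration. The ester group and the hydroxymethyl group come through the step unchanged, still on C2.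

Counted from the complex of the two partners, the energies are electronic, at B3LYP-D3(BJ)/def2-SVP in the gas phase; how far a bond has come is measured by the share made of its change in Wiberg bond order from end to end of the path. The step has a barrier of 27.6 kcal/mol and a reaction energy of -1.0 kcal/mol. At the saddle point O1-C8 measures 1.99 Å (bond order 0.39) and N7-C2 measures 2.06 Å (bond order 0.40). There the two forming bonds have come 42% of their way on the mean; in its class, 71 steps computed alike, the median is 42% and eight of ten lie between 39% and 46%: this step lies inside that span. Of these steps the half with a reaction energy of +0.9 kcal/mol or under has its saddle points at a median of 40%, the other half at 44%: in this class the bonds have come less far at the saddle points of the steps with the lower reaction energies; this step is of the half with the lower reaction energies. Its class beside two others computed alike, in the order of their median reaction energies; each gives that median and the median of how far the bonds have come at the saddle points: 205 steps of the kind a 1,3-dipolar cycloaddition of a nitrile sulfide to an alkyne: -75.4 kcal/mol, 18%; 251 steps of the kind a [2+2] cycloaddition of two ketenes to a 4-alkylidene beta-lactone (the diketene type): -30.8 kcal/mol, 33%; this step's own class, 71 steps: +0.9 kcal/mol, 42%. In this step's class the bonds have come within 4 points of the class's median in eight of ten or more of the steps: so much to allow for on a next step of the class; less far the lower that next step's reaction energy. At the more reliable ωB97M-V/def2-TZVP the median reaction energy for this step's class would be about -5 kcal/mol in place of +0.9 kcal/mol, so over half of the steps counted for it are downhill, not uphill.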